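Which bonds have to be made, and which have to lose order, between the labelled atoms in `[N-:5]=[N+:8]=[O:1].COC(=O)[C:3](CO)=[CH2:4]>>COC(=O)[C@@:3]1(CO)[O:1][N:8]=[N:5][CH2:4]1`? As drawn, from left to right, this step is a 1,3-dipolar cycloaddition of nitrous oxide to an alkene.

Two bonds have to be made, O1-C3 and N5-C4, and no bond breaks outright. O1-N8 drops to a single bond, and C3-C4 drops to a single bond. N5-N8 is drawn as a double bond on both sides of the arrow.

Nitrous oxide, `[N-:5]=[N+:8]=[O:1]`, is a chain of three atoms with N8 in the middle. N8 carries the formal positive charge. N5, at one end of the chain, carries the formal negative charge. O1, at the other end, is formally neutral and is drawn with a double bond to N8. Each end of the chain takes up one of the new bonds.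

The alkene `[CH2:4]=[C:3](CO)C(=O)OC` has its double bond between C3 and C4. C4 is a methylene end with two hydrogens and no other group. C3 carries no hydrogen: it bears a hydroxymethyl group and a methyl ester group, the latter joined through its carbonyl carbon. The bonds inside these two groups stay as they are drawn. As drawn, O1 goes to the substituted carbon C3, and N5 goes to the methylene end C4.

The product `COC(=O)[C@:3]1(CO)[CH2:4][N:5]=[N:8][O:1]1` holds a new five-membered ring of O1, N8, N5, C4 and C3, closed by the two new bonds. The formal charges on N5 and N8 are gone. C3 now bears O1, C4, the hydroxymethyl group and the ester group, and it is drawn as a stereocentre with one configuration.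

Counted from the separated molecules; in this class two molecules meet at the saddle point; all at B3LYP-D3(BJ)/def2-SVP, geometries and harmonic frequencies too, as ideal gases at 298.15 K and 1 atm each. From electronic to Gibbs free energy a barrier adds three changes: zero-point energy, thermal enthalpy, and entropy times minus the temperature. A correction of +11.8 kcal/mol leads from 22.4 kcal/mol in electronic energy to 34.2 kcal/mol in free energy. The entropy term alone comes to +11.6 kcal/mol: at the saddle point two molecules move as one unit, and free motion has turned into vibration. In the 76 reactions counted for this class the median correction is +12.0 kcal/mol, four in five from +11.7 kcal/mol to +12.3 kcal/mol; here it lies inside that range. Among these reactions a correction of +12.0 kcal/mol brought the electronic barrier to the one in free energy, within a margin of 0.3 kcal/mol, in at least four cases in five. Here: 22.4 kcal/mol plus 12.0 kcal/mol makes 34.4 kcal/mol, against 34.2 kcal/mol computed: 0.2 kcal/mol apart, inside the margin.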